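In the reactant `C[O:8][C:5](C)(CO)[N:2]=[C:7]=N` the carbon C5 carries four substituents: a methyl group, a hydroxymethyl group, the methoxy oxygen O8 and the nitrogen N2. N2 is doubly bonded to C7, and C7 is doubly bonded to a second, terminal nitrogen. In the product `[H]/N=[C:7](\[N:2]=[C:5](/C)CO)[O:8]C` the methoxy group stands on C7, and N2 is doubly bonded to C5. Two bonds are exchanged between the drawings: C7-O8 forms and C5-O8 breaks. Within the same frame, C7-N2 drops to a single bond and C5-N2 rises to a double bond. The reacting atoms C5, N2, C7 and O8 close a ring of four atoms at the transition state, with O8 bound to both carbons.

What would one expect from the structures alone? The forecaster reasoned that a four-membered ring should be costly. It reasoned that loss of the methoxy oxygen would leave a cationic C5 supported by the neighbouring nitrogen lone pair and by the alkyl groups, so that C5-O8 should stretch willingly. The forecaster pictured C7 as an electrophilic centre that could accept the oxygen at long range, with its two nitrogens expected to take up the negative charge. The forecaster therefore expected both carbon-oxygen contacts to be long at the saddle point, with the breaking bond expected to be further along than the forming one. The forecaster judged that these stabilising features would offset part of the cost of the ring and of the charge separation.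

How long are the two contacts of O8 at the saddle point? In the optimised geometry C5-O8 at the transition state, 1.79 Å, is longer than C7-O8, 1.57 Å. For the forming bond, the blind forecast of 1.95 Å for C7-O8 at the transition state came out 0.38 Å too long. For the breaking bond, the forecast of 2.05 Å for C5-O8 came out 0.26 Å too long.

How far has each bond come? A convention is needed here: bond orders are Wiberg bond orders in the IAO basis and charges are IAO charges, at B3LYP-D3(BJ)/def2-SVP on the data set's geometries. The calculation gives C7-O8 with a bond order of 0.68 at the transition state and C5-O8 with a bond order of 0.50. Expressed as shares of the whole change, C7-O8 has made 65% of its change in bond order, and C5-O8 has made 48% of its change in bond order. The blind forecast that C5-O8 would be further along than C7-O8 at the transition state has the numbers leaning against it: they put C7-O8 ahead, though not by enough on every measure for a firm call. The two bonds of N2 within the ring appear as C7-N2 with a bond order of 1.39 at the transition state and C5-N2 with a bond order of 1.17. How is the charge spread over the bridge? The calculation places -0.33 e on O8, flanked by 0.40 e on C7 and 0.37 e on C5. On the position of the transition state between the two sides, the calculation finds that the two forming and breaking bonds have made 56% of their change in bond order on average, and the saddle point is central.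

How high is the barrier? On the convention for the energies: what follows is electronic energy at B3LYP-D3/TZVP in the gas phase wherever nothing else is named, with each barrier counted from the reactant as the data set optimised it on its own. The energies are the RGD1 data set's own, at B3LYP-D3/TZVP; the set assigned the saddle point to this reaction with a trained classifier and reports no path followed from it at a DFT level; bond orders and charges are ours, at B3LYP-D3(BJ)/def2-SVP on the data set's geometries. For the shift of the methoxy group the calculation gives a barrier of 42.7 kcal/mol in electronic energy at B3LYP-D3/TZVP in the gas phase (above the reactant as the data set optimised it on its own). Against this value, the blind forecast of 32.0 kcal/mol for the barrier in electronic energy at B3LYP-D3/TZVP in the gas phase (above the reactant as the data set optimised it on its own) came out 10.7 kcal/mol too low. For the two sides the calculation gives a reaction energy of -5.0 kcal/mol in electronic energy at B3LYP-D3/TZVP in the gas phase (between the molecules of the two sides, each as the data set optimised it on its own). For the back reaction the calculation gives a reverse barrier of 47.7 kcal/mol in electronic energy at B3LYP-D3/TZVP in the gas phase (above the product as the data set optimised it on its own).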